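A: Molecule A, `c1(ccccc1COc1c[cH:7][c:1]([c:10]([OH:5])c1)-[c:2]1[nH:9]nc(C(F)(F)F)[c:3]1-[c:6]1ccc(Cl)cc1)Cl`, joins a benzene ring to a five-membered ring holding two adjacent nitrogens, through C1-C2.

B: Molecule B, `c1c(Br)c(ccc1)-c1[nH]c(=O)[c:16]([c:15](-[c:12]2[cH:18]ccc[c:17]2O)[cH:13]1)[C:11]#N`, joins a benzene ring to a six-membered ring holding one nitrogen and a carbonyl, through C15-C12.

A: In both, then, a benzene ring meets a ring with nitrogen in it. In each the step is a turn about the bond between two aromatic rings, by way of the flat form.

B: Both drawings went through one and the same calculation. Structures and energies rest on a neural network potential named OrbMol v2.

A: At the axis, the benzene side offers the same pair of neighbours in both drawings, and the partner rings offer different pairs. What stands at each position in molecule A?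

B: Around C1-C2 of molecule A, C10 bears a hydroxy group, C7 bears a hydrogen, C3 bears an aryl ring and N9 bears a hydrogen.

A: Take the turn from there. Going through the plane brings C10 of molecule A past N9 and C7 past C3.

B: Now the energies. Gas-phase electronic energy is meant, measured from the starting form.

A: The calculation returns a climb of 1.3 kcal/mol to the saddle point for molecule A.

B: A single starting conformer stands behind each barrier.

A: The end minus the start of molecule A is 0.3 kcal/mol, too little to call one the lower.

B: The twist about C1-C2 of molecule A reads 0° at the saddle, against about 35° in the first minimum and about 30° in the second minimum. C1-C2 of molecule A is 1.47 Å at all three points.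

A: Read the labels here: O5 is the oxygen on C10, and H9 is the hydrogen on N9. Where C10 of molecule A passes N9, O5···H9 closes to 1.99 Å at the saddle.

B: H7 sits on C7, and C6 is the first atom of the ring carried by C3. At the saddle point, where C7 of molecule A meets C3, H7···C6 is down to 2.38 Å.

A: The group joined through C3-C6 of molecule A turns as well. That group is a benzene ring with a chlorine opposite C6.

B: The potential approximates ωB97M-V with def2-TZVPD. In molecule B the ring nitrogen and the carbonyl stand away from the axis.

A: Of the four atoms beside the axis of molecule B, C17 bears a hydroxy group, C18 bears a hydrogen, C16 bears a cyano group and C13 bears a hydrogen.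

B: At the transition state C16 of molecule B faces C18 and C13 faces C17.

A: C11 is the carbon of the cyano group, and H18 sits on C18. Where C16 of molecule B passes C18, the nearest approach is C11···H18 at 2.08 Å.

B: At the saddle point the angle between the two ring planes of molecule B comes to 0°; it is about 55° in the first minimum and about 55° in the second minimum.

A: Here the same treatment yields a climb of 9.2 kcal/mol to the saddle point for molecule B. End minus start of molecule B comes to 0.1 kcal/mol, and the two count as level.

B: Each molecule has a single located saddle point here, and more may exist.

A: Set the two barriers together. From molecule A to molecule B the barrier goes up by 7.9 kcal/mol.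

B: Look away from the axis: molecule A carries a chlorobenzyl ether and a trifluoromethyl group, molecule B a bromophenyl ring and a carbonyl.

A: The molecules differ in more than the groups next to the axis.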